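`CC[S:5]([CH2:8][CH3:4])=[N:2]C(=O)COC(C)=O`

The bonds to be made and broken are H4-N2, H4-C4 and C8-S5, in this reaction: `CC[S:5]([CH2:8][CH3:4])=[N:2]C(=O)COC(C)=O>>[CH2:4]=[CH2:8].CC[S:5][NH:2]C(=O)COC(C)=O`.

The step drawn here, read from left to right, is a syn elimination of a sulfilimine over five centres, the nitrogen taking the beta hydrogen, giving an alkene and a sulfenamide.

What does the reactant carry at its reacting atoms? In `CC[S:5]([CH2:8][CH3:4])=[N:2]C(=O)COC(C)=O`, S5 bears two ethyl groups and is drawn with a double bond to N2. One of these ethyl groups is the reacting one: its methylene carbon C8 is bonded to S5, and its methyl carbon C4 carries H4 among its three hydrogens.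

What sits on the nitrogen? N2 has no hydrogen in the reactant. It carries an acyl group: a carbonyl carbon, then a methylene group, then an oxygen that is the alcohol side of an acetate ester.

Which bonds change? H4 passes from C4 to N2: H4-C4 breaks and H4-N2 forms. C8-S5 breaks in the same step, and the reacting ethyl group parts from sulfur.

What comes out? Two molecules, `[CH2:4]=[CH2:8]` and `CC[S:5][NH:2]C(=O)COC(C)=O`. In the alkene, C4-C8 rises to a double bond, and C4 and C8 each bear two hydrogens. In the sulfenamide, N2 bears the former H4, the acyl group and a single bond to S5, and S5 bears one ethyl group.

In the steps of this class one molecule passes through the saddle point; either barrier is a height above the reactant at its lowest located minimum; energies, harmonic frequencies and geometries are from B3LYP-D3(BJ)/def2-SVP, the gas ideal, 1 atm, 298.15 K. A free energy of activation holds more than the electronic barrier: the changes in zero-point energy and thermal enthalpy, and the entropy change times minus the temperature. In free energy the barrier of this step reads 22.0 kcal/mol, in electronic energy 25.3 kcal/mol: they differ by the correction, -3.3 kcal/mol. 95 of this class's steps give a median correction of -3.6 kcal/mol; their middle four fifths span -4.2 kcal/mol to -3.1 kcal/mol; the step told here lies inside that range. Once 3.6 kcal/mol was taken off, the electronic barrier came within the margin, 0.6 kcal/mol, of the barrier in free energy in at least four of five counted steps; estimate a further step likewise. Applied here the rule yields 21.7 kcal/mol, the calculation 22.0 kcal/mol; that leaves 0.3 kcal/mol, which is inside the margin. On the same geometries the more reliable ωB97M-V/def2-TZVP gives this step an electronic barrier of 36.5 kcal/mol.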